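The forecaster had the drawn structures, the bonds that change, the level and the medium in front of it, and it had no number from the calculation. The drawing it worked from is `C/[CH:3]=[CH:1]/[NH:4][CH:7]=O>>[H]/[N:4]=[CH:1]\[CH:3](C)[CH:7]=O`. On the left, a methyl group stands on C3, C3 is double-bonded to C1, C1 carries N4, and N4 carries the formyl carbon C7. On the right, C7 stands on C3 next to the methyl group, and N4 is the nitrogen of a carbon-nitrogen double bond to C1, with its hydrogen kept. So the formyl group has walked from the nitrogen to the other end of the alkene. C7-C3 forms and N4-C7 breaks in the same step. N4-C1 rises to a double bond and C1-C3 drops to a single bond.

The forecaster pictured C7 bridging N4 and C3 in a compact four-membered arrangement. It reasoned that the migrating carbon would have to stay partly bonded to both ends while the bonds bent severely. It thought such a shift across an allyl-type unit would be intrinsically difficult. The forecaster expected a formyl group to fare better than an alkyl group here, since its carbonyl could take up electron density from C3. It argued that the carbonyl carbon could tolerate a bridging arrangement. The forecaster reasoned that the step would sacrifice the amide conjugation and that a less stabilized product would push the barrier up. It concluded with one figure for the barrier and one length for each of the two bonds. It expected N4-C7 to be somewhat shorter than C7-C3 at the transition state. It expected a central transition state with bond making and bond breaking about equally advanced.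

Then comes the calculation itself. Energies first: barriers are counted from the minimum at the reactant end of the path; unless something else is named they are given in electronic energy, in the gas phase, at B3LYP-D3(BJ)/def2-SVP. How high is the climb? The calculation gives a barrier in electronic energy above the minimum at the reactant end of the path at B3LYP-D3(BJ)/def2-SVP in the gas phase that comes to 74.7 kcal/mol. The blind forecast of 47.0 kcal/mol for the barrier in electronic energy above the minimum at the reactant end of the path at B3LYP-D3(BJ)/def2-SVP in the gas phase was 27.7 kcal/mol too low.

Next come the two bonds that carry the migration. The forming bond has C7-C3 measuring 1.53 Å at the product end of the path and C7-C3 measuring 2.15 Å at the transition state. The forecast of 2.05 Å for C7-C3 was 0.10 Å too short, which counts as a hit. On the other side of C7, the breaking bond runs from N4-C7 measuring 1.37 Å at the reactant end of the path to N4-C7 measuring 2.01 Å at the transition state. The forecast of 1.85 Å for N4-C7 was 0.16 Å too short.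

How far along is each change at the top of the climb? Bond orders are Wiberg bond orders in the IAO basis and charges are IAO charges. The forming and breaking bonds show a C7-C3 bond order of 0.32 at the transition state and an N4-C7 bond order of 0.37. The other pair, on the chain between N4 and C3, shows an N4-C1 bond order of 1.27 and a C1-C3 bond order of 1.31. C7-C3 stands at 31% of its change in bond order, and N4-C7 stands at 71% of its change in bond order. By this measure bond breaking runs ahead of bond making, whereas the forecaster had expected the two to be about equally advanced. On average the two forming and breaking bonds stand at 51% of their change in bond order. As to the position along the path, the blind forecast that the transition state would be central holds: the saddle point is central.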